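`O=[N+]([O-])c1ccc([C:3]2=[CH:1][C@H:5]3[O:10][C:11](=O)[C@:2]2(F)[CH:8]=[CH:6]3)cc1>>O=[C:11]=[O:10].O=[N+]([O-])c1ccc(-[c:3]2[c:2](F)[cH:8][cH:6][cH:5][cH:1]2)cc1`

`CC(C)(C)[C:3]1=[CH:1][C@H:5]2[O:10][C:11](=O)[C@:2]1(F)[CH:8]=[CH:6]2>>O=[C:11]=[O:10].CC(C)(C)[c:3]1[c:2](F)[cH:8][cH:6][cH:5][cH:1]1`

Taken from left to right as drawn, the one reaction is a retro-Diels-Alder loss of carbon dioxide from the bicyclic adduct of a 2-pyrone and an alkyne and so is the other.

Both the 4-nitrophenyl member and the tert-butyl member have the same skeleton on the left-hand side: a bicyclic lactone with the bridgehead carbons C2 and C5 joined by three bridges. One bridge is the lactone unit, C11 with its carbonyl oxygen and the ring oxygen O10. The other two are the alkene bridges C3-C1 and C8-C6. Fluorine sits on C2. On the right-hand side of each reaction stand two molecules: carbon dioxide and a fluorinated benzene ring carrying the varied group.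

Two bonds break, C2-C11 and C5-O10, and that cuts the lactone bridge out of the bicycle. That unit is the carbon dioxide, and O10-C11 rises to a double bond. The six carbons C1, C3, C2, C8, C6 and C5 make up the benzene ring of the right-hand side. The two drawn double bonds C3-C1 and C8-C6 give way to that ring, and C2-C3, C2-C8, C5-C1 and C6-C5 gain double-bond character.

The one group that differs stands on C3: a 4-nitrophenyl ring, joined through one of its ring carbons, in the 4-nitrophenyl member, and a tert-butyl group, joined through its quaternary carbon, in the tert-butyl member. On the left-hand side C3 is an alkene carbon next to the bridgehead C2, one end of the broken bond C2-C11, and two bonds away from C5. On the right-hand side the group stands on the same atom C3 of the benzene ring, next to C2, which carries the fluorine.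

The four reaction energies are electronic energies, computed at B3LYP-D3(BJ)/def2-SVP; lower means more negative or less positive, and a lower member is named only where the two differ by more than 1.0 kcal/mol; both reaction energies are defined alike: the difference between the separate, relaxed molecules of the two sides, with the left-hand side subtracted; the four numbers rest on the structures optimised in the gas phase.

For the reaction energy in the gas phase the calculation returns -51.2 kcal/mol for the 4-nitrophenyl member and -48.5 kcal/mol for the tert-butyl member; the 4-nitrophenyl member's reaction energy is the lower of the two, by 2.7 kcal/mol.

The 4-nitrophenyl member's reaction energy in a conductor-like polarizable continuum model of toluene amounts to -49.4 kcal/mol, the tert-butyl member's to -46.7 kcal/mol; the 4-nitrophenyl member's reaction energy is the lower of the two, by 2.7 kcal/mol.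

Run the tert-butyl member's reaction forwards and the 4-nitrophenyl member's backwards, on paper: the energy of that exchange is the tert-butyl member's reaction energy less the 4-nitrophenyl member's.

From the gas phase to the conductor-like model of toluene, +1.8 kcal/mol is the shift of the 4-nitrophenyl member's reaction energy and +1.8 kcal/mol that of the tert-butyl member's: the difference stays at +2.7 kcal/mol, the same to the tenth.

For 326 pairs from 245 reactions of the class, this change of medium shifts a reaction energy by 1.6 kcal/mol and the difference within a pair by 0.1 kcal/mol, median sizes; in eight pairs out of ten the difference changes by at most 0.3 kcal/mol; 247 pairs can be ranked in the gas phase, and in the conductor-like model of toluene the ranking is unchanged in 239, reversed in none and lost, as too close, in 8; that count includes this pair.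

Looking ahead to the next pair of this class, no correction is applied: the difference in the gas phase is taken over in the conductor-like model of toluene, and eight times out of ten that misses by 0.3 kcal/mol or less; in 239 of the 247 ranked pairs the lower member stays the same; single reaction energies are shifted at least twice as much, 1.6 kcal/mol against 0.1 kcal/mol in the median; whether the continuum model is right in itself, these counts do not say.

In this pair the difference is the same to the tenth at both settings, within the rule's 0.3 kcal/mol; the 4-nitrophenyl member stays the lower member, in the gas phase and in the conductor-like model of toluene.

How often such an estimate holds was counted on some computed cases of the class; for further cases it may hold less often.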